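Read the drawing before anything else: `CC(=O)/[CH:6]=[CH:7]/[CH:8]=[CH2:4].Clc1ccccc1[CH:1]=[O:2]>>CC(=O)[C@@H:6]1[CH:7]=[CH:8][CH2:4][C@H:1](c2ccccc2Cl)[O:2]1`. On the diene side, C6 carries the acetyl group, C7 and C8 carry only hydrogen, and C4 is a methylene end. On the aldehyde side, C1 carries a phenyl ring with a chlorine on the ring carbon next to the point of attachment, and O2 is the carbonyl oxygen.

As drawn, from left to right, this step is a hetero-Diels-Alder reaction of a diene with a heterodienophile.

From the drawing, C4-C1 forms and C6-O2 forms, and the product as drawn has a ring of six atoms. C1-O2 drops to a single bond, C7-C6 drops to a single bond, C4-C8 drops to a single bond, and C8-C7 rises to a double bond.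

The saddle point and the minima on both sides were optimised at B3LYP-D3(BJ)/def2-SVP in the gas phase. At the saddle point the reacting atoms form a ring of six atoms. The shape is endo and s-cis: the non-reacting carbonyl group on C6 has its oxygen on the same side of its bond to C6 as C7-C6.

How high is the saddle point, and how far does that number differ from one level to another? What does the reaction energy come to at each level?

Convention for these notes: unless something else is named, an energy here is an electronic energy at B3LYP-D3(BJ)/def2-SVP in the gas phase and a barrier is counted from the separated molecules. The optimised structures give the step a 17.8 kcal/mol barrier in electronic energy above the separated molecules at B3LYP-D3(BJ)/def2-SVP in the gas phase. Each other level is a single point on those structures. One single point yields a 15.2 kcal/mol barrier in electronic energy above the separated molecules at PBE0-D3(BJ)/def2-SVP//B3LYP-D3(BJ)/def2-SVP in the gas phase. The next returns a 21.0 kcal/mol barrier in electronic energy above the separated molecules at M06-2X/6-311+G(d,p)//B3LYP-D3(BJ)/def2-SVP in the gas phase. The remaining one comes to a 22.6 kcal/mol barrier in electronic energy above the separated molecules at ωB97M-V/def2-TZVP//B3LYP-D3(BJ)/def2-SVP in the gas phase.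

Now the reaction energies, with the levels in that order. The step starts from a -19.4 kcal/mol reaction energy in electronic energy between the separate, relaxed molecules of the two sides at B3LYP-D3(BJ)/def2-SVP in the gas phase. Next comes a -28.1 kcal/mol reaction energy in electronic energy between the separate, relaxed molecules of the two sides at PBE0-D3(BJ)/def2-SVP//B3LYP-D3(BJ)/def2-SVP in the gas phase. Then there is a -23.6 kcal/mol reaction energy in electronic energy between the separate, relaxed molecules of the two sides at M06-2X/6-311+G(d,p)//B3LYP-D3(BJ)/def2-SVP in the gas phase. The list closes with a -22.9 kcal/mol reaction energy in electronic energy between the separate, relaxed molecules of the two sides at ωB97M-V/def2-TZVP//B3LYP-D3(BJ)/def2-SVP in the gas phase.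

Back to the barrier for the shifts, each taken against the level of the optimised structures. Going from B3LYP-D3(BJ)/def2-SVP to PBE0-D3(BJ)/def2-SVP//B3LYP-D3(BJ)/def2-SVP, in electronic energy in the gas phase, lowers the barrier, counted from the separated molecules, by 2.6 kcal/mol. Then the second one: going from B3LYP-D3(BJ)/def2-SVP to M06-2X/6-311+G(d,p)//B3LYP-D3(BJ)/def2-SVP, in electronic energy in the gas phase, raises the barrier, counted from the separated molecules, by 3.2 kcal/mol. And the third: going from B3LYP-D3(BJ)/def2-SVP to ωB97M-V/def2-TZVP//B3LYP-D3(BJ)/def2-SVP, in electronic energy in the gas phase, raises the barrier, counted from the separated molecules, by 4.8 kcal/mol.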